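`C/[N:1]=[CH:7]/[O:8][CH:2]=O`

Both reactants carry a methyl group on N1 and an acyl group on O8. In the hydrogen member, `C/[N:1]=[CH:7]/[O:8][CH:2]=O`, C2 is a formyl carbon: it carries a hydrogen, a double-bonded oxygen and O8. O8 links it to C7, and C7 is double-bonded to N1. In the propyl member, `CCC[C:2](=O)[O:8]/[CH:7]=[N:1]/C`, a propyl chain takes the place of that hydrogen on C2. The reaction as drawn for the hydrogen member is `C/[N:1]=[CH:7]/[O:8][CH:2]=O>>C[N:1]([CH:7]=[O:8])[CH:2]=O`. N1-C2 forms and O8-C2 breaks, C7-N1 drops to a single bond and C7-O8 rises to a double bond. The product of the hydrogen member is `C[N:1]([CH:7]=[O:8])[CH:2]=O`, and that of the propyl member is `CCC[C:2](=O)[N:1](C)[CH:7]=[O:8]`. The varied group sits directly on C2, where one bond forms and another breaks.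

What should a propyl chain on that carbon do? From the structures alone, one would expect a formyl carbon to be the stronger electrophile of the two. The forecaster reasoned that a hydrogen would leave the approach of the nitrogen open. The forecaster argued that a propyl chain would push electron density toward the acyl carbon and would stand in the way of the attack. It expected the hydrogen member to have the lower barrier. The forecaster assumed that the first carbon of the chain would carry the effect and guessed a definite size for the gap.

Barriers are counted from the reactant at its lowest located minimum; unless something else is named they are given in electronic energy, in the gas phase, at ωB97M-V/def2-TZVP//B3LYP-D3(BJ)/def2-SVP. The blind forecast that the hydrogen member would have the lower barrier holds: the barrier in electronic energy above the reactant at its lowest located minimum at ωB97M-V/def2-TZVP//B3LYP-D3(BJ)/def2-SVP in the gas phase for the hydrogen member, 23.8 kcal/mol, is lower than that for the propyl member, 24.9 kcal/mol. As for the size of the gap, the blind forecast of 3.0 kcal/mol for the gap by which the hydrogen member would lie below the other, both barriers taken in electronic energy above the reactant at its lowest located minimum at ωB97M-V/def2-TZVP//B3LYP-D3(BJ)/def2-SVP in the gas phase, came out 1.9 kcal/mol too large, which counts as a hit. Between the two members, the barrier in electronic energy above the reactant at its lowest located minimum at ωB97M-V/def2-TZVP//B3LYP-D3(BJ)/def2-SVP in the gas phase of the propyl member lies 1.1 kcal/mol above that of the hydrogen member.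

What do the two saddle points look like? Bond orders are Wiberg bond orders in the IAO basis and charges are IAO charges, at B3LYP-D3(BJ)/def2-SVP. In the calculation, the transition state is central in both members.

The propyl chain stands on C2, the carbon that N1 has to reach. The bond to ask about next is the forming one. In the optimised structures, N1-C2 at the transition state of the hydrogen member, 1.86 Å, is shorter than that bond at the transition state of the propyl member, 1.92 Å.

What charge sits on the carbon that bears the varied group? The charge on C2 at the transition state of the propyl member, 0.50 e, is more positive than that at the transition state of the hydrogen member, 0.37 e. At the other end of the breaking bond, the charge on O8 at the transition state of the hydrogen member, -0.41 e, is more positive than that at the transition state of the propyl member, -0.44 e.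

Where does each path end, once the two products are reached? The reaction energy in electronic energy between the separate, relaxed molecules of the two sides at ωB97M-V/def2-TZVP//B3LYP-D3(BJ)/def2-SVP in the gas phase for the hydrogen member, -20.7 kcal/mol, is lower than that for the propyl member, -15.8 kcal/mol.

The remaining question concerns the bond that breaks. For this bond, O8-C2 at the transition state of the hydrogen member, 1.74 Å, is shorter than that bond at the transition state of the propyl member, 1.81 Å. Does the O8-C2 distance at the transition state go along with the barrier here?

In this pair the lower barrier in electronic energy above the reactant at its lowest located minimum at ωB97M-V/def2-TZVP//B3LYP-D3(BJ)/def2-SVP in the gas phase goes with the shorter O8-C2 distance at the transition state.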